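The bonds to make in `[cH:7]1[cH:10][n:5][n:9][cH:1][n:11]1.CC(=O)[C:4](C)=[CH2:6]>>CC(=O)[C@@:4]1(C)[C@@H:10]2[CH:7]=[N:11][C@@H:1]([N:9]=[N:5]2)[CH2:6]1` are C10-C4 and C1-C6. The step drawn here, read from left to right, is a Diels-Alder reaction of an azine with an alkene.

Start with the azine, `[cH:7]1[cH:10][n:5][n:9][cH:1][n:11]1`, a six-membered ring of three carbons and three nitrogens. Walking round it, the atoms run C7, C10, N5, N9, C1, N11 and back to C7. C7, C10 and C1 each carry one hydrogen, and N5, N9 and N11 carry none. The two carbons that take up new bonds, C10 and C1, stand across the ring from each other, with N5 and N9 on one side and C7 and N11 on the other. C1 sits between two nitrogens, N9 and N11. C10 has one nitrogen neighbour, N5, and one carbon neighbour, C7.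

The alkene, `[CH2:6]=[C:4](C)C(C)=O`, is a ketone with its carbon-carbon double bond, C4-C6, attached to the carbonyl carbon. C6 is the methylene end, with two hydrogens. C4 is the other end: it bears a methyl group and an acetyl group, and it has no hydrogen.

The new bonds pair these ends with the ring in one particular way. C10-C4 joins the ring carbon with the neighbours N5 and C7 to the carbon bearing the methyl and acetyl groups. C1-C6 joins the ring carbon between the two nitrogens to the methylene end.

Every bond of the azine ring remains in place, and what changes there is bond order. C10-N5, N9-C1, C7-C10 and C1-N11 each drop to a single bond. N5-N9 rises to a double bond, and C7-N11 rises to a double bond. On the alkene side, C4-C6 drops to a single bond.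

The product, `CC(=O)[C@:4]1(C)[CH2:6][C@H:1]2[N:11]=[CH:7][C@@H:10]1[N:5]=[N:9]2`, is a bridged bicyclic molecule. C10 and C1 are its bridgehead carbons, each still holding its hydrogen. Three bridges of two atoms run between them: N5 and N9, joined by a double bond; C7 and N11, joined by a double bond; and C4 and C6, joined by a single bond. C4 now holds the methyl group, the acetyl group, C6 and C10, and C6 is a methylene carbon joined to C4 and C1.

How far a bond has come means the share that it has made of its change in Wiberg bond order between the path's two ends; energies are electronic, at B3LYP-D3(BJ)/def2-SVP, in the gas phase, counted from the complex of the two partners. This step's barrier is 23.3 kcal/mol and its reaction energy -2.1 kcal/mol. The saddle point has C10-C4 at 2.26 Å (bond order 0.32) and C1-C6 at 2.00 Å (bond order 0.48). The 210 steps of its class, computed alike, have a median of 42% for how far the two forming bonds have come at the saddle point, and eight of ten lie between 39% and 44%; here it is 43% on the mean: this step lies at the upper edge of that span. Up to a reaction energy of -7.0 kcal/mol, their median, these steps make up the more downhill half, with saddle points at a median of 41%; the other half at 43%: in this class the bonds have come less far at the saddle points of the more downhill steps; this step is of the less downhill half. Three classes computed alike, in the order of their median reaction energies, each with that median and with the median of how far the bonds have come at its saddle points: a 1,3-dipolar cycloaddition of a nitrile oxide to an alkene, 1,461 steps: -34.6 kcal/mol, 26%; a hetero-Diels-Alder reaction of a diene with a heterodienophile, 614 steps: -15.4 kcal/mol, 43%; this step's class, 210 steps: -7.0 kcal/mol, 42%. For steps of this kind the more reliable ωB97M-V/def2-TZVP puts the reaction energy about 6 kcal/mol lower than B3LYP-D3(BJ)/def2-SVP does, which would make it about -8 kcal/mol for this step. At ωB97M-V/def2-TZVP the median reaction energy for this step's class would be about -13 kcal/mol in place of -7.0 kcal/mol. At ωB97M-V/def2-TZVP the median reaction energy for the 1,3-dipolar cycloaddition of a nitrile oxide to an alkene would be about -45 kcal/mol in place of -34.6 kcal/mol.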